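The bonds that have to break in `CO[C:9]1=[C:10](C)[C@@H:2]2[CH:6]=[CH:1][C@H:4]1[C:5](=O)[O:3]2>>O=[C:5]=[O:3].CO[c:9]1[cH:4][cH:1][cH:6][cH:2][c:10]1C` are two, C4-C5 and C2-O3. The step drawn here, read from left to right, is a retro-Diels-Alder loss of carbon dioxide from the bicyclic adduct of a 2-pyrone and an alkyne. C4-C5 is a carbon-carbon bond and C2-O3 a carbon-oxygen bond. The reactant `CO[C:9]1=[C:10](C)[C@@H:2]2[CH:6]=[CH:1][C@H:4]1[C:5](=O)[O:3]2` has two bridgeheads, C2 and C4, each carrying one hydrogen, and three bridges of two atoms each run between them: C6 and C1, joined by a double bond; C10 and C9, joined by a double bond; and O3 and C5, the lactone link, with C5 carrying the carbonyl oxygen. Every pair of atoms bonded in the products is bonded in the adduct already, so no bond has to be made between atoms that were apart.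

Breaking C4-C5 takes the carbonyl carbon off one bridgehead, and breaking C2-O3 takes the ring oxygen off the other. The lactone bridge leaves as carbon dioxide, `O=[C:5]=[O:3]`, in which O3-C5 rises to a double bond. The carbonyl oxygen stays on C5 and is the other oxygen of that molecule.

What remains is `CO[c:9]1[cH:4][cH:1][cH:6][cH:2][c:10]1C`, a benzene ring built from the six carbons C2, C4, C1, C6, C9 and C10 of the adduct, and its ring runs in that drawn order from C9 through C4, C1, C6 and C2 to C10. C4-C1, C4-C9, C6-C2 and C2-C10, single bonds in the adduct, each gain double-bond character. C1-C6 and C9-C10, double bonds in the adduct, become ring bonds of the benzene ring.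

Substituents stand beside both breaking bonds. C9 carries a methoxy group and is bonded to C4, the bridgehead that gives up C5. C10 carries a methyl group and is bonded to C2, the bridgehead that gives up O3. C1 and C6 each carry one hydrogen. In the product the methoxy and methyl groups stand on neighbouring ring carbons, C9 and C10, with C4 beside C9 and C2 beside C10.

A bond's progress is the share made of its change in Wiberg bond order from end to end of the path; the energies, electronic, in the gas phase, at B3LYP-D3(BJ)/def2-SVP, count from the minimum at the reactant end of the path. The step has a barrier of 10.7 kcal/mol and a reaction energy of -55.8 kcal/mol. The saddle point has C4-C5 at 1.68 Å (bond order 0.73) and C2-O3 at 1.92 Å (bond order 0.46). There the two breaking bonds have come 34% of their way on the mean; in its class, 372 steps computed alike, the median is 39% and eight of ten lie between 36% and 41%: this step lies under the lower end of that span. Halved at the median of their reaction energies, -53.4 kcal/mol, these steps show a median of 39% at the saddle points of the more downhill half and of 39% in the other half: within a point of each other: in this class the two halves do not part; this step is of the more downhill half. Beside two other classes computed alike, from the most downhill on, each with its median reaction energy and the median of how far the bonds have come at its saddle points: this step's class, 372 steps: -53.4 kcal/mol, 39%; a ring closure of an N-acyl nitrile imine to a 1,3,4-oxadiazole, 101 steps: -31.7 kcal/mol, 16%; a loss of carbon dioxide from a 1,3,4-oxathiazol-2-one to a nitrile sulfide, 237 steps: +8.3 kcal/mol, 62%. In 0 of every 100 steps of this step's class the bond that stands in C4-C5's place is further along at the saddle point than the one in C2-O3's, in 83 the other way round; in 17 the two are level or no call can be made; in this step C2-O3 is the further along. A next step of this step's class has 3 points to allow for around the class's median: eight of ten or more of its steps keep within that. At the more reliable ωB97M-V/def2-TZVP the median reaction energy for the ring closure of an N-acyl nitrile imine to a 1,3,4-oxadiazole would be about -41 kcal/mol in place of -31.7 kcal/mol. At ωB97M-V/def2-TZVP the median reaction energy for the loss of carbon dioxide from a 1,3,4-oxathiazol-2-one to a nitrile sulfide would be about +17 kcal/mol in place of +8.3 kcal/mol.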